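`C[C:3](C)=[N+:9]=[N-:8].CCC(=O)[C:4](C)=[CH2:7]`

Question: what barrier does the step below have, and what does each level of theory give for it on one set of optimised structures?

One reactant has two methyl groups on C3, which is double-bonded to N9; N9 carries the formal positive charge and is bonded to the terminal N8, which carries the formal negative charge. In the other reactant, C4 bears a methyl group and a carbonyl group with an ethyl group on its far side, and C4 is double-bonded to C7, a methylene end. The step as drawn is `C[C:3](C)=[N+:9]=[N-:8].CCC(=O)[C:4](C)=[CH2:7]>>CCC(=O)[C@:4]1(C)[C:3](C)(C)[N:9]=[N:8][CH2:7]1`.

The bonds C3-C4 and N8-C7 form, so a ring of five atoms closes in the product: C3, C4, C7, N8 and N9. C3-N9 drops to a single bond, and so does C4-C7.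

The step drawn here, read from left to right, is a 1,3-dipolar cycloaddition of a diazo compound to an alkene.

The saddle point and the minima on both sides were optimised at B3LYP-D3(BJ)/def2-SVP in the gas phase, and every other level named here is a single point on those structures. In the optimised saddle point the reacting atoms form a ring of five atoms, and the arrangement is s-trans: the oxygen of the carbonyl group on C4 lies on the side of its bond to C4 away from the double bond C4-C7.

How high is the saddle point at the level of the optimisation? What do the two single points give for it? By how much does each differ from the level of the optimisation?

Energies are given in electronic energy at B3LYP-D3(BJ)/def2-SVP in the gas phase and a barrier is counted from the separated molecules, unless something else is named. The optimised saddle point carries a barrier of 7.5 kcal/mol at B3LYP-D3(BJ)/def2-SVP in the gas phase, in electronic energy, above the separated molecules. One single point on these structures gives a barrier of 17.4 kcal/mol at B3LYP/6-31G(d)//B3LYP-D3(BJ)/def2-SVP in the gas phase, in electronic energy, above the separated molecules. The remaining one gives a barrier of 6.9 kcal/mol at PBE0-D3(BJ)/def2-SVP//B3LYP-D3(BJ)/def2-SVP in the gas phase, in electronic energy, above the separated molecules.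

Now the energy of the whole step. The optimised minima yield a reaction energy of -31.0 kcal/mol at B3LYP-D3(BJ)/def2-SVP in the gas phase, in electronic energy, between the separate, relaxed molecules of the two sides. The same structures give a reaction energy of -22.6 kcal/mol at B3LYP/6-31G(d)//B3LYP-D3(BJ)/def2-SVP in the gas phase, in electronic energy, between the separate, relaxed molecules of the two sides in one single point. The remaining single point comes to a reaction energy of -39.2 kcal/mol at PBE0-D3(BJ)/def2-SVP//B3LYP-D3(BJ)/def2-SVP in the gas phase, in electronic energy, between the separate, relaxed molecules of the two sides.

Now the differences for the barrier, taken in the same order of levels. Going from B3LYP-D3(BJ)/def2-SVP to B3LYP/6-31G(d)//B3LYP-D3(BJ)/def2-SVP, in electronic energy in the gas phase, raises the barrier, counted from the separated molecules, by 9.9 kcal/mol. For the remaining level, going from B3LYP-D3(BJ)/def2-SVP to PBE0-D3(BJ)/def2-SVP//B3LYP-D3(BJ)/def2-SVP, in electronic energy in the gas phase, moves the barrier, counted from the separated molecules, by 0.6 kcal/mol: the two values count as about the same.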